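Start with what sits where in `CC1(C)[N:3]([CH3:4])[CH2:1]1>>CC1(C)[N+:3]([CH2-:4])=[CH:1]1.[H][H]`: N3 carries the methyl group of C4, and N3 also belongs to a three-membered ring with the methylene carbon C1 and an unlabelled carbon bearing two methyl groups. A class here gathers steps in which the same bonds change; in this step a hydrogen-hydrogen bond forms, two carbon-hydrogen bonds break and a carbon-nitrogen single bond becomes a double bond; its fellow members are steps that start from one molecule, from two public data sets, recomputed here. Membership goes by the changing bonds and by which of them share an atom, not by what else the molecule bears; the largest member has 7 non-hydrogen atoms. Now the bonds at each atom of this step, as drawn. C4 has its bond to N3 and three hydrogens, H4 among them. C1 has its bond to N3, its bond to the dimethyl carbon and two hydrogens, H1 among them. C4 and C1 share no bond with each other, and N3 stands between them, which places H4 and H1 on two separate carbons of one neutral molecule with no formal charge anywhere. In this step C4-H4 breaks and C1-H1 breaks. H4-H1 is the one new bond, and it makes up the second product, dihydrogen, a molecule of its own. The other product is neutral overall but carries two formal charges on neighbouring atoms. N3 bears the plus charge and a double bond to C1, which now holds one hydrogen. C4 is a methylene end with two hydrogens and the minus charge. In this class one molecule passes through the saddle point; its barriers here are measured from the minimum at the reactant end of the path, at B3LYP-D3(BJ)/def2-SVP, gas phase, on that level's own geometries and harmonic frequencies. Vibrations keep half a quantum each even at absolute zero: the zero-point energy; its change on the way to the saddle point goes into the barrier. With zero-point energy the barrier of this step reads 75.1 kcal/mol, in electronic energy 81.1 kcal/mol: they differ by the correction, -6.0 kcal/mol. -6.0 kcal/mol is the median correction over 40 of the class's steps, and -6.4 kcal/mol to -5.3 kcal/mol holds four in five of them; the step told here lies inside that range. The rule to carry over: electronic barrier less 6.0 kcal/mol gives the barrier with zero-point energy, within 0.7 kcal/mol for at least four in five counted steps. For this step the median correction gives 75.1 kcal/mol, the computed barrier 75.1 kcal/mol: a gap of 0.0 kcal/mol, inside the margin. B3LYP-D3(BJ)/def2-SVP puts this step's electronic barrier too low: on the same geometries ωB97M-V/def2-TZVP gives 89.5 kcal/mol.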